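`CCc1ccc(-c2nc3c(c(C)nn3-c3ccccc3)c(-c3ccccc3[C:3](=O)[O-:4])c2C#N)cc1.[CH3:5][Br:1]`

How high is the barrier for this step, and what do the two bonds around C5 look like at its top? Here is the step as drawn: `CCc1ccc(-c2nc3c(c(C)nn3-c3ccccc3)c(-c3ccccc3[C:3](=O)[O-:4])c2C#N)cc1.[CH3:5][Br:1]>>CCc1ccc(-c2nc3c(c(C)nn3-c3ccccc3)c(-c3ccccc3[C:3](=O)[O:4][CH3:5])c2C#N)cc1.[Br-:1]`. The step drawn here, read from left to right, is a displacement of halide from an alkyl halide by a carboxylate.

Look at the structures. In the substrate, O4 carries the negative charge. It sits on C3, which also bears a doubly bonded oxygen. C3 stands on a benzene ring, and that ring hangs on a fused ring system with a cyano group on the neighbouring ring carbon. The other partner is small: C5 bears three hydrogens and Br1. What has to change? O4-C5 forms and C5-Br1 breaks. That makes two bonds, one made and one lost, both at C5, so C5 is the atom to watch.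

What do you see in the bromomethane? The calculation has a C5-Br1 distance of 1.96 Å at the reactant end of the path. And at the saddle point? There you meet lengths of 2.00 Å for O4-C5 and 2.40 Å for C5-Br1 at the transition state. In the product, the ester group shows an O4-C5 distance of 1.43 Å at the product end of the path. How are O4, C5 and Br1 arranged at the saddle point? The optimised structure has an angle O4-C5-Br1 of 175° at the transition state.

Now the bonding itself. The charges are GFN2-xTB charges and the bond orders are of Wiberg's kind from GFN2-xTB, on the potential's geometries. The two reacting bonds show a bond order of 0.33 for O4-C5 at the transition state and a bond order of 0.57 for C5-Br1. Next to them, you find a bond order of 1.39 for C3-O4. Which partner gives electrons? The substrate has given up charge at the transition state, and the bromomethane has taken up charge at the transition state.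

That leaves the energy. Behind the numbers is a neural network potential, OrbMol v2, built to match ωB97M-V/def2-TZVPD; only one starting conformer was followed. Here the level is OrbMol v2 in the gas phase, energies are told in electronic energy and a barrier is measured from the complex of the two partners, save where something else is named. For this step, the calculation gives a barrier of 15.5 kcal/mol.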